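Start at the reactant end of the path, with every bond still as drawn on the left: `C[Si](C)(C)CO[C:5]([N:7](C)[SiH3:9])=[O:3]>>C[Si](C)(C)CO/[C:5](=[N:7]\C)[O:3][SiH3:9]`. One molecule goes in and one comes out, and no atom on either side has a formal charge. Left side, atom by atom. C5 is a carbonyl carbon: it has a double bond to O3, a single bond to N7 and a single bond to a second oxygen, which carries no label. That unlabelled oxygen bears a methylene, and the methylene bears a trimethylsilyl group. The silicon of that group is a separate atom from Si9, and none of its bonds change in this step. N7 has three neighbours: C5, a methyl group and Si9. Si9 has four: N7 and three hydrogens. O3 is bonded to C5 alone.

As drawn, from left to right, this step is a 1,3-shift of a silyl group from nitrogen to oxygen.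

Now the bonds, read off the two sides. Si9-O3 forms. Si9-N7 breaks. N7-C5 rises to a double bond. C5-O3 drops to a single bond. One bond forms and one breaks, both at Si9; the other two change order, both at C5.

On the right side, Si9 has O3 as its neighbour in the place of N7, and its three hydrogens are the same three as on the left. O3 now has two neighbours, C5 and Si9. N7 has two as well, C5 and its methyl group, and the double bond at C5 points to N7. C5 keeps the same three heteroatoms around it: N7, O3 and the unlabelled oxygen.

What sits at the reacting atoms, then: hydrogens on the migrating silicon, a methyl group on N7, and on C5 the oxygen with its trimethylsilylmethyl group. These groups stay where they are from one end of the path to the other. The atoms that move bonds are Si9, N7, C5 and O3, and that is the whole of the change as drawn.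

What I want from the path: how far have Si9-O3 and Si9-N7 come at the saddle point?

Counted from the minimum at the reactant end of the path, the energies are electronic, at B3LYP-D3(BJ)/def2-SVP in the gas phase; how far a bond has come is measured by the share made of its change in Wiberg bond order from end to end of the path. 19.7 kcal/mol up to the saddle point, +13.7 kcal/mol from end to end of the path. The saddle point in numbers: Si9-O3 1.92 Å (bond order 0.45) and Si9-N7 2.02 Å (bond order 0.45). The 46 steps of its class, computed alike, have a median of 51% for how far the two forming and breaking bonds have come at the saddle point, and eight of ten lie between 48% and 55%; here it is 55% on the mean: this step lies at the upper edge of that span. Up to a reaction energy of +9.2 kcal/mol, their median, these steps make up the less uphill half, with saddle points at a median of 49%; the other half at 53%: in this class the bonds have come less far at the saddle points of the less uphill steps; this step is of the more uphill half. Beside two other classes computed alike, from the most downhill on, each with its median reaction energy and the median of how far the bonds have come at its saddle points: 410 steps of the kind a 1,3-dipolar cycloaddition of a nitrile sulfide to an alkene: -33.6 kcal/mol, 27%; 434 steps of the kind a 1,3-dipolar cycloaddition of an azide to an alkene: -21.0 kcal/mol, 35%; this step's own class, 46 steps: +9.2 kcal/mol, 51%. At the more reliable ωB97M-V/def2-TZVP the median reaction energy for the 1,3-dipolar cycloaddition of a nitrile sulfide to an alkene would be about -44 kcal/mol in place of -33.6 kcal/mol.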